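The first thought on seeing `COC(=O)O[C:5](=[CH2:8])[CH2:1][O:4][C:2](C)=[S:9]>>COC(=O)O[C:5]([CH2:8][S:9][C:2](C)=[O:4])=[CH2:1]` concerns the bonds that the step trades. The forecaster reasoned that a carbon-oxygen double bond with a carbon-sulfur single bond should be far more stable than a carbon-sulfur double bond with a carbon-oxygen single bond. It concluded that the step should be strongly downhill.

As drawn, from left to right, this step is a concerted [3,3] rearrangement of an O-allylic thiono compound to the S-allylic thiolo compound.

In the reactant, C1 carries O4, and O4 is bonded to C2, which bears a methyl group and a double bond to S9. C1 is also joined to C5, which holds the oxygen of the carbonate group and a double bond to the methylene carbon C8. S9-C8 forms and O4-C1 breaks in the same step. C2-O4 rises to a double bond and S9-C2 drops to a single bond, while C1-C5 rises to a double bond and C5-C8 drops to a single bond. The six atoms O4, C2, S9, C8, C5 and C1 make up the ring through which these changes run.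

The forecaster reasoned that the large driving force should place the transition state early. The O4-C1 bond should then be stretched only modestly, and the S9-C8 contact should still be long. The forecaster argued that large, polarizable sulfur could begin bonding at considerable separation. It chose its two distances from this picture. The oxygen on C5 should donate into the developing allyl system and should lower the barrier somewhat below that of a bare allyl group. The forecaster assumed that this step would need only mild heating, and it drew its figure for the barrier from that mild heating.

The next question is the height of the climb. For the energies that answer it, energies are given in free energy (harmonic, 1 atm) at ωB97M-V/def2-TZVP//B3LYP-D3(BJ)/def2-SVP in the gas phase, unless something else is named, and a barrier is counted from the minimum at the reactant end of the path. Computed for the step as a whole is a -15.8 kcal/mol reaction energy in free energy (harmonic, 1 atm) between the minima at the two ends of the path at ωB97M-V/def2-TZVP//B3LYP-D3(BJ)/def2-SVP in the gas phase. The calculation gives a 34.3 kcal/mol barrier in free energy (harmonic, 1 atm) above the minimum at the reactant end of the path at ωB97M-V/def2-TZVP//B3LYP-D3(BJ)/def2-SVP in the gas phase. The blind forecast of 25.0 kcal/mol for the barrier in free energy (harmonic, 1 atm) above the minimum at the reactant end of the path at ωB97M-V/def2-TZVP//B3LYP-D3(BJ)/def2-SVP in the gas phase came out 9.3 kcal/mol too low.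

Attention then turns to the saddle point itself. The path has a single stage. The reacting atoms form a ring of six atoms there, lying roughly as in the chair form of cyclohexane. The optimised structure carries a single imaginary frequency of 461i cm-1. As for the motion across the saddle point, S9-C8 makes up 21% of the stretching of the two forming and breaking bonds in the imaginary mode, and O4-C1 makes up 79% of the stretching of the two forming and breaking bonds in the imaginary mode.

Along the breaking bond the path runs from O4-C1 at 1.43 Å at the reactant end of the path to O4-C1 at 1.88 Å at the transition state. The forecast of 1.95 Å for O4-C1 came out 0.07 Å too long, which counts as a hit. For the forming bond, the end point has S9-C8 at 1.84 Å at the product end of the path, and the saddle point has S9-C8 at 2.55 Å at the transition state. The forecast of 2.60 Å for S9-C8 came out 0.05 Å too long, which counts as a hit.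

Distances alone leave open how far each bond has come, and for that question by bond order is meant the Wiberg bond order in the IAO basis, by charge the IAO charge, at B3LYP-D3(BJ)/def2-SVP. The saddle point has an S9-C8 bond order of 0.31 at the transition state and an O4-C1 bond order of 0.44. Within the ring it also has a C2-O4 bond order of 1.42 and an S9-C2 bond order of 1.42. The allyl part of the ring shows a C1-C5 bond order of 1.31 and a C5-C8 bond order of 1.52.

The atoms at the two changing bonds carry charges as well. At the oxygen, the path opens with a charge of -0.29 e on O4 at the reactant end of the path, and the saddle point has a charge of -0.39 e on O4 at the transition state. At the methylene carbon that receives sulfur, the path opens with a charge of -0.32 e on C8 at the reactant end of the path, and the saddle point has a charge of -0.23 e on C8 at the transition state. At sulfur, the path opens with a charge of -0.16 e on S9 at the reactant end of the path, and the saddle point has a charge of -0.15 e on S9 at the transition state.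

Progress along the bond orders comes last. S9-C8 has covered 32% of the way to its product bond order, and O4-C1 has covered 52% of the way to its product bond order. At the transition state, O4-C1 is further along than S9-C8. On average the two forming and breaking bonds stand at 42% of their change in bond order at the transition state. The blind forecast that the transition state would be early does not hold: the saddle point is central.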